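`O=Cc1ccccc1[C:5]1=[CH:1][C:3](=[O:4])[C:2](=[O:6])[O:10]1>>O=Cc1ccccc1[C:5]([CH:1]=[C:3]=[O:4])=[O:10].[C-:2]#[O+:6]`

`c1ccc([C:5]2=[CH:1][C:3](=[O:4])[C:2](=[O:6])[O:10]2)c(C2OCCO2)c1>>c1ccc([C:5]([CH:1]=[C:3]=[O:4])=[O:10])c(C2OCCO2)c1.[C-:2]#[O+:6]`

Taken from left to right as drawn, the one reaction is a loss of carbon monoxide from a furan-2,3-dione to an alpha-oxoketene and so is the other.

The single change between the two structures: where the formyl member has a formyl group on the benzene ring, the 1,3-dioxolan-2-yl member has a 1,3-dioxolan-2-yl group, a saturated five-membered ring with two oxygens, attached through the carbon that lies between them.

On the left-hand side, each member is one molecule built on a five-membered ring of C5, C1, C3, C2 and O10. C5 and C1 are joined by a double bond, C3 carries O4 as a carbonyl, C2 carries O6 as a carbonyl, O10 links C2 back to C5, and C5 bears the benzene ring. On the right-hand side, each member is two molecules. One is carbon monoxide, made of C2 and O6. The other is an open chain: the benzene ring bears the ketone carbon C5 with its oxygen O10, and C5 is joined to C1, then C3, then O4, a ketene end.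

Two bonds break, O10-C2 and C2-C3, and the five-membered ring is open. No new pair of atoms is bonded on the right-hand side. O10-C5 rises to a double bond, C3-C1 rises to a double bond, C2-O6 rises to a triple bond, and C1-C5 drops to a single bond.

The changed group stands on neither an atom whose bonds change nor a neighbour of one. C5 is bonded to one benzene ring carbon, and the group stands on the adjacent ring carbon, on the left-hand side and on the right-hand side alike.

The level B3LYP-D3(BJ)/def2-SVP and the gas phase are common to the four reaction energies; the same structures, optimised at B3LYP-D3(BJ)/def2-SVP, are used for both kinds of energy, and the harmonic frequencies come from that level; which member has the lower, that is the more negative, reaction energy is said only for differences above 1.0 kcal/mol; for both members the reaction energy is taken between the separate, relaxed molecules of the two sides, right-hand side less left-hand side; each free energy is that of ideal gases at 1 atm and 298.15 K; one molecule ends as two in both reactions: translation and rotation are gained at the cost of vibration, a gain of entropy that the free energy counts and the electronic energy does not.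

The formyl member's reaction energy in electronic energy amounts to 20.8 kcal/mol, the 1,3-dioxolan-2-yl member's to 22.1 kcal/mol; the difference comes to 1.3 kcal/mol, and the lower value belongs to the formyl member.

In free energy, 4.9 kcal/mol is computed as the reaction energy of the formyl member, 6.7 kcal/mol as that of the 1,3-dioxolan-2-yl member; the difference comes to 1.8 kcal/mol, and the lower value belongs to the formyl member.

Run the 1,3-dioxolan-2-yl member's reaction forwards and the formyl member's backwards, on paper: the energy of that exchange is the 1,3-dioxolan-2-yl member's reaction energy less the formyl member's.

From electronic energy to free energy, -15.9 kcal/mol is the shift of the formyl member's reaction energy and -15.4 kcal/mol that of the 1,3-dioxolan-2-yl member's; the difference was +1.3 kcal/mol and becomes +1.8 kcal/mol: a change of 0.5 kcal/mol.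

For 341 pairs from 235 reactions of the class, by size, reaction energies shift by 15.7 kcal/mol in the median and differences change by 0.3 kcal/mol; eight in ten differences change by no more than 0.6 kcal/mol; a lower member can be named in electronic energy in 196 pairs: in free energy the same member is lower in 188, the other in none, and the call is too close in 8; this pair was itself counted.

For a pair of the class that was not counted, the difference in electronic energy serves as the estimate in free energy, to within 0.6 kcal/mol eight times out of ten; the ranking is kept in 188 of 196 ranked pairs; for a single reaction energy the median shift is 15.7 kcal/mol, two times the difference's 0.3 kcal/mol or more; the 0.6 kcal/mol reflects how the differences scatter, not how accurate the harmonic treatment is.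

This pair: a change of 0.5 kcal/mol in the difference, within the 0.6 kcal/mol that covers eight pairs in ten; the formyl member stays the lower member, in electronic energy and in free energy.

How often such an estimate holds was counted on some computed cases of the class; for further cases it may hold less often.

The electronic reaction energies are better taken from ωB97M-V/def2-TZVP, which on the same geometries gives +12.8 kcal/mol for the formyl member and +14.4 kcal/mol for the 1,3-dioxolan-2-yl member. In free energy that makes -3.1 kcal/mol for the formyl member, which is downhill, not uphill.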